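Start with the structures, and look at what sits on and next to the reacting atoms: `C[S@:5](=O)[O:8][CH2:4][C:1](c1c(F)c(F)c(F)c(F)c1F)=[CH2:9]>>C[S:5](=O)([CH2:9][C:1](c1c(F)c(F)c(F)c(F)c1F)=[CH2:4])=[O:8]`. As drawn, from left to right, this step is a [2,3] rearrangement of an allyl sulfinate to an allyl sulfone. What do you find at sulfur? S5 bears a methyl group, an unlabelled oxygen joined by a double bond, and O8, which is joined by a single bond. Where does O8 lead? It leads to the methylene carbon C4, which is joined to C1. And what does C1 carry? It carries a benzene ring with a fluorine on each of the five remaining ring carbons, and a double bond to the terminal methylene carbon C9. You therefore have a chain of three carbons, C4, C1 and C9, with the sulfinate oxygen on one end and a bare methylene at the other. Which bonds must change? C4-O8 breaks and C9-S5 forms. At the saddle point the reacting atoms S5, O8, C4, C1 and C9 form a ring of five atoms. What is new in the product? C1-C4 rises to a double bond, C9-C1 drops to a single bond, and O8-S5 rises to a double bond, which leaves S5 bearing two doubly bonded oxygens, the methyl group and C9. Gas phase, electronic energies, barriers from the reactant at its lowest located minimum; the geometries come from B3LYP-D3(BJ)/def2-SVP. From B3LYP/def2-SVP to B3LYP-D3(BJ)/def2-SVP this step's barrier goes from 38.6 kcal/mol to 37.8 kcal/mol: by -0.8 kcal/mol. The median move among 98 steps of its class computed alike is -1.2 kcal/mol; eight of ten of those steps lie between -2.2 kcal/mol and +0.3 kcal/mol: this step lies inside that span. The class's median move, -1.2 kcal/mol, is smaller than the allowance, so it is the allowance that counts; the B3LYP-D3(BJ)/def2-SVP barrier of a next step computed alike is estimated from its B3LYP/def2-SVP barrier by adding the class's median, and 1.5 kcal/mol is the allowance: among the steps counted the allowance covered eight of ten or more. By themselves this step's two barriers differ by 0.8 kcal/mol; once the median is added the distance is 0.4 kcal/mol (the sum: 37.4 kcal/mol): within the allowance. This step is itself among the 98 steps counted.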